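Before any bond has started to change, the reactant end of the path holds two separate molecules, phenyldiazomethane and methylmaleic anhydride. The step as drawn runs `c1ccc([CH:3]=[N+:8]=[N-:7])cc1.C[C:9]1=[CH:5]C(=O)OC1=O>>C[C@:9]12C(=O)OC(=O)[C@H:5]1[C@H:3](c1ccccc1)[N:8]=[N:7]2`. As drawn, from left to right, this step is a 1,3-dipolar cycloaddition of a diazo compound to an alkene.

In the diazo compound `c1ccc([CH:3]=[N+:8]=[N-:7])cc1`, C3 carries one hydrogen and a phenyl group and is joined by a double bond to N8. N8 bears the formal positive charge and is joined by a second double bond to the terminal nitrogen N7, which bears the formal negative charge. The alkene `C[C:9]1=[CH:5]C(=O)OC1=O` is a cyclic anhydride. Its ring of five atoms holds two alkene carbons, two carbonyl carbons and one oxygen, and that oxygen links the two carbonyl carbons. C5 and C9 are the alkene carbons, joined by a double bond. C5 carries one hydrogen and a ring carbonyl group, whereas C9 carries a methyl group and the other ring carbonyl group. The two ends of the alkene therefore differ as drawn: one bears a hydrogen, the other a methyl group.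

Two bonds form in this step. C3-C5 joins the phenyl-bearing carbon of the diazo compound to the hydrogen-bearing alkene carbon. N7-C9 joins the terminal nitrogen to the methyl-bearing alkene carbon. C3-N8 drops to a single bond, and C5-C9 drops to a single bond. N7 and N8 are drawn doubly bonded on both sides of the arrow. At the saddle point the reacting atoms C3, N8, N7, C9 and C5 form a ring of five atoms.

The product is `C[C@:9]12C(=O)OC(=O)[C@H:5]1[C@H:3](c1ccccc1)[N:8]=[N:7]2`. In it, C3 carries a hydrogen, the phenyl group, N8 and C5. C5 carries a hydrogen, a carbonyl carbon, C3 and C9. C9 carries the methyl group, the other carbonyl carbon, N7 and C5, and so bears no hydrogen. The anhydride ring remains in place, and the new nitrogen-containing ring shares the C5-C9 edge with it. The drawn product has defined stereocentres at C3, C5 and C9.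

Energies are electronic, at B3LYP-D3(BJ)/def2-SVP in the gas phase, counted from the complex of the two partners; how far a bond has come means the share made of its change in Wiberg bond order between the path's two ends. 16.3 kcal/mol up to the saddle point, -13.3 kcal/mol from end to end of the path. At the saddle point C3-C5 measures 2.14 Å (bond order 0.39) and N7-C9 measures 2.25 Å (bond order 0.30). On the mean the two forming bonds have come 37% of their way at the saddle point; the 657 steps of its class computed alike show a median of 34%, eight of ten between 27% and 39%: this step lies inside that span. These steps split at their median reaction energy, -23.3 kcal/mol: the more downhill half has its saddle points at a median of 32%, the other half at 37%: in this class the bonds have come less far at the saddle points of the more downhill steps; this step is of the less downhill half. Beside two other classes computed alike, from the most downhill on, each with its median reaction energy and the median of how far the bonds have come at its saddle points: 118 steps of the kind a 1,3-dipolar cycloaddition of a nitrile oxide to an alkyne: -76.2 kcal/mol, 18%; this step's own class, 657 steps: -23.3 kcal/mol, 34%; 71 steps of the kind a 1,3-dipolar cycloaddition of nitrous oxide to an alkene: +0.9 kcal/mol, 42%. On the same geometries the more reliable ωB97M-V/def2-TZVP gives this step a reaction energy of -23.2 kcal/mol. At ωB97M-V/def2-TZVP the median reaction energy for this step's class would be about -31 kcal/mol in place of -23.3 kcal/mol. At ωB97M-V/def2-TZVP the median reaction energy for the 1,3-dipolar cycloaddition of nitrous oxide to an alkene would be about -5 kcal/mol in place of +0.9 kcal/mol, so over half of the steps counted for it are downhill, not uphill.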